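`C[C@@H:3]1[CH:6]=[C:9](c2ncco2)[CH2:2][S:5]1(=O)=O`

C3 carries a methyl group and one hydrogen, and it is bonded to S5 on one side and to C6 on the other. C6 is joined by a double bond to C9, and C9 bears the oxazolyl group, attached through the heterocycle's carbon between its nitrogen and its oxygen. C2 is an unsubstituted methylene that links C9 to S5. S5 carries two oxo oxygens and is bonded to both C3 and C2. The ring as drawn has five members.

Read from left to right, the reaction is `C[C@@H:3]1[CH:6]=[C:9](c2ncco2)[CH2:2][S:5]1(=O)=O>>C/[CH:3]=[CH:6]/[C:9](c1ncco1)=[CH2:2].O=[S:5]=O`. As drawn, from left to right, this step is a cheletropic loss of sulfur dioxide from a 3-sulfolene to a diene.

Comparing the two sides, C3-S5 and C2-S5 break, and S5 leaves with its two oxygens. C3-C6 rises to a double bond and C9-C2 rises to a double bond, while C6-C9 drops to a single bond. The four ring carbons remain linked as one chain, with the methyl group still on C3 and the oxazolyl group still on C9.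

From these structures one would expect no intermediate, since the sulfur fragment should depart as a closed-shell molecule. The forecaster reasoned that the electrons would reorganise in a cycle through the five ring atoms, and it concluded that the path would have one transition state and run in a single stage. The two breaking bonds should differ. The forecaster judged that a stretching carbon-sulfur bond would be better tolerated at the substituted carbon, and it reasoned that the bond at the secondary carbon would be the weaker of the two. The oxazolyl group on C9 was thought to favour neither end strongly. The forecaster concluded that the methyl group would tip the balance, so that C3-S5 should change before C2-S5. The forecaster assumed that the step would be close to thermoneutral in electronic energy, and it inferred that the transition state should be central. The forecaster reasoned that the oxazolyl group on the alkene and the methyl group at C3 should lower the barrier a little relative to the bare ring.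

Next comes the path itself, from the reactant end onward. Barriers are counted from the minimum at the reactant end of the path; unless something else is named they are given in electronic energy, in the gas phase, at B3LYP-D3(BJ)/def2-SVP. By bond order is meant the Wiberg bond order in the IAO basis, by charge the IAO charge. On the climb, the two distances from S5 to C3 and to C2 are what to look at. 25% into the stretch of the path in which the bonds change, the electronic energy at B3LYP-D3(BJ)/def2-SVP in the gas phase stands at 11.6 kcal/mol above the minimum at the reactant end of the path; C3-S5 is 2.08 Å long (bond order 0.56), C2-S5 is 1.89 Å long (0.69).

Further along comes the saddle point. Where on the stretch does it stand? The transition state lies at 56% of the stretch of the path in which the bonds change. The climb to it comes out as an 18.4 kcal/mol barrier in electronic energy above the minimum at the reactant end of the path at B3LYP-D3(BJ)/def2-SVP in the gas phase. Beside that figure stands a 32.0 kcal/mol barrier in electronic energy above the minimum at the reactant end of the path at ωB97M-V/def2-TZVP//B3LYP-D3(BJ)/def2-SVP in the gas phase. The blind forecast of 32.0 kcal/mol for the barrier in electronic energy above the minimum at the reactant end of the path at B3LYP-D3(BJ)/def2-SVP in the gas phase came out 13.6 kcal/mol too high. Regarding its position, the blind forecast that the transition state would be central holds: judged by how far the bond changes have come, the transition state is central.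

How do the two bonds from S5 compare along the way? C3-S5 reaches half of its change at 46% of the stretch of the path in which the bonds change, and C2-S5 reaches half of its change at 61% of that stretch. At the transition state, C2-S5 is less advanced than C3-S5. The blind forecast that C3-S5 would change before C2-S5 along the path has the numbers leaning in its favour: they put C3-S5 ahead, though not by enough on every measure for a firm call. The overall shape of the path is the remaining matter. The forecast that the path would run in one stage holds: along the path the bonds change in one stage.

Past the saddle point, the same two distances are again what to look at. 98% into the stretch of the path in which the bonds change, the electronic energy at B3LYP-D3(BJ)/def2-SVP in the gas phase stands at 8.5 kcal/mol above the minimum at the reactant end of the path; C3-S5 is 2.90 Å long (bond order 0.04), C2-S5 is 2.73 Å long (0.09). At 98% of that stretch the path is not yet at its end: the energy there lies 6.3 kcal/mol above the minimum at the product end of the path. The calculation gives a reaction energy of 2.2 kcal/mol in electronic energy between the minima at the two ends of the path at B3LYP-D3(BJ)/def2-SVP in the gas phase. B3LYP-D3(BJ)/def2-SVP puts this step's reaction energy too low: on the same geometries ωB97M-V/def2-TZVP gives +14.0 kcal/mol.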